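`FC(F)(F)[C:1]([CH:6]=[C:2]=[O:8])=[O:10].[CH2:4]=[O:9]>>FC(F)(F)[C:1]1=[CH:6][C:2](=[O:8])[O:9][CH2:4][O:10]1`

`Fc1cc(F)cc([C:1]([CH:6]=[C:2]=[O:8])=[O:10])c1.[CH2:4]=[O:9]>>Fc1cc(F)cc([C:1]2=[CH:6][C:2](=[O:8])[O:9][CH2:4][O:10]2)c1`

Taken from left to right as drawn, the one reaction is a [4+2] cycloaddition of an alpha-oxoketene with a carbonyl compound to a 1,3-dioxin-4-one and so is the other.

The trifluoromethyl member and the 3,5-difluorophenyl member share their small partner on the left-hand side: the carbonyl compound made of the methylene carbon C4 and its oxygen O9, joined by a double bond. Beside it, each member has a chain built the same way at its working end. C2 is the ketene carbon, with double bonds to O8 and C6, and C6 is joined by a single bond to the ketone carbon C1, which has O10 as its carbonyl oxygen. On the right-hand side of each reaction, those two molecules have become one, and that one molecule holds a six-membered ring. O10-C4 forms as a new bond, and C2-O9 forms as a new bond. C4-O9 drops to a single bond, O10-C1 drops to a single bond, and C6-C2 drops to a single bond, while C1-C6 rises to a double bond. The one group that is changed sits on C1: a trifluoromethyl group in the trifluoromethyl member, a 3,5-difluorophenyl group in the 3,5-difluorophenyl member. On both sides of the arrow it is attached directly to C1, an atom whose bonds change. On the right-hand side, that places it one atom from the new bond at O10 and two atoms from the new bond at C2, with C6 in between.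

The structures of reactants and products were optimised once, at B3LYP-D3(BJ)/def2-SVP, and both levels use them; gas phase and electronic energy are common to the four reaction energies; reaction energies are ranked with their signs, the more negative being the lower, and not ranked at 1.0 kcal/mol or less apart; right-hand side less left-hand side, taken between the separate, relaxed molecules of the two sides: that is either member's reaction energy.

The trifluoromethyl member has a reaction energy of -31.4 kcal/mol at B3LYP/def2-SVP, the 3,5-difluorophenyl member one of -32.4 kcal/mol: a difference of 1.0 kcal/mol, too close to call.

The trifluoromethyl member's reaction energy at B3LYP-D3(BJ)/def2-SVP amounts to -35.2 kcal/mol, the 3,5-difluorophenyl member's to -36.5 kcal/mol; the difference comes to 1.3 kcal/mol, and the lower value belongs to the 3,5-difluorophenyl member.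

The difference, the 3,5-difluorophenyl member's reaction energy less the trifluoromethyl member's, is what a formal exchange would cost or give: the 3,5-difluorophenyl member's reaction forwards together with the trifluoromethyl member's backwards.

The step from B3LYP/def2-SVP to B3LYP-D3(BJ)/def2-SVP changes the reaction energy of the trifluoromethyl member by -3.8 kcal/mol and that of the 3,5-difluorophenyl member by -4.1 kcal/mol; the difference was -1.0 kcal/mol and becomes -1.3 kcal/mol: a change of 0.3 kcal/mol.

For this class the count runs over 824 pairs, which draw on 468 reactions: a pair's difference changes by a median of 0.5 kcal/mol, against 5.6 kcal/mol for a reaction energy alone, both as sizes; in eight pairs out of ten the change is 1.1 kcal/mol or less; a lower member is named at B3LYP/def2-SVP in 568 pairs; at B3LYP-D3(BJ)/def2-SVP that member stays lower in 499, gives way in 1, and the call is too close in 68; this pair was itself counted.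

On a further pair from this class, the difference at B3LYP-D3(BJ)/def2-SVP can be put equal to the one at B3LYP/def2-SVP, a rule that is off by 1.1 kcal/mol or less eight times out of ten; the lower member stays the lower in 499 of 568 pairs that can be ranked; for a single reaction energy the median shift is 5.6 kcal/mol, two times the difference's 0.5 kcal/mol or more; agreement between the two settings is counted; the accuracy of either level is a separate matter.

This pair's own difference changes by 0.3 kcal/mol between the two settings, within the rule's 1.1 kcal/mol; the call is too close at B3LYP/def2-SVP; at B3LYP-D3(BJ)/def2-SVP the lower reaction energy belongs to the 3,5-difluorophenyl member.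

How often such an estimate holds was counted on some computed cases of the class; for further cases it may hold less often.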